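The bonds to be made and broken carry their labels in `C[C:1](=O)[O:9]/[C:4](C)=[N:3]/C1CCC1>>C[C:1](=O)[N:3](C1CCC1)[C:4](C)=[O:9]`: N3-C1 is new on the product side, and O9-C1 is gone.

The step drawn here, read from left to right, is a Mumm rearrangement.

The reactant is an open chain with O9 as its link. On one side of O9 stands C1, an acetyl carbon that bears a methyl group and a doubly bonded oxygen. On the other side stands C4, which bears a second methyl group and is drawn with a double bond to N3. In the reactant N3 has two neighbours, C4 and a carbon of a cyclobutyl group. That group is a ring of four carbons. The product is an imide and an isomer of the reactant, and neither molecule is drawn with a formal charge. In the product N3 has three carbon neighbours: C1, C4 and the ring carbon. Each of C1 and C4 is the carbon of an acetyl group on that nitrogen. C1 passes from O9 to N3. O9 becomes the doubly bonded oxygen of C4, as C4-O9 rises to a double bond. C4-N3 drops to a single bond.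

The energies are electronic, in the gas phase; reaction energies are differences between the reactant and the product, each at its lowest located minimum; the two levels differ in how the energy is computed, not in the structures: the geometries are those of B3LYP-D3(BJ)/def2-SVP. At B3LYP/def2-SVP this step's reaction energy is -13.0 kcal/mol; at B3LYP-D3(BJ)/def2-SVP it is -15.9 kcal/mol; that is a shift of -2.9 kcal/mol. For this class (147 counted steps), the median shift is -2.5 kcal/mol and eight of ten fall between -3.3 kcal/mol and -1.1 kcal/mol; this step is among those counted and lies inside that span. As to a further step of the class, the reaction energy at B3LYP-D3(BJ)/def2-SVP is estimated as the one at B3LYP/def2-SVP less 2.5 kcal/mol, allowing 1.4 kcal/mol, as far as that span reaches from the median; the margin is on the shift between the two levels alone, not on how accurate either level is. Worked on this step, -13.0 kcal/mol less 2.5 kcal/mol makes -15.5 kcal/mol; the calculation at B3LYP-D3(BJ)/def2-SVP has -15.9 kcal/mol; the difference, 0.4 kcal/mol, is inside the margin.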